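Notes to self, ketene plus aldehyde, lactone fork. What the two paths share is everything up to the last stereo detail. Both start from the same pair: `O=[C:4]=[CH:5]Br`, a ketene with bromine and hydrogen on its outer carbon C5 and with C4 as its central carbon, and `C1COC([CH:8]=[O:3])O1`, an aldehyde whose carbonyl carbon C8 is attached to a dioxolane ring, with O3 as the carbonyl oxygen.

Both paths also change the same bonds. C5-C8 forms, joining the bromine-bearing carbon of the ketene to the aldehyde carbon. C4-O3 forms, joining the central ketene carbon to the aldehyde oxygen. C5-C4 drops to a single bond, and C8-O3 drops to a single bond. Walking round the new ring: C4, C5, C8, O3, and back to C4. C4 keeps its own oxygen as the lactone carbonyl, C5 keeps its bromine, and C8 keeps the dioxolane ring, none of whose bonds is on the list of changes. The product is a lactone with a four-membered ring, carrying bromine on one ring carbon and the dioxolane ring on the neighbouring one.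

The bond list therefore gives no fork, and the fork lies in the names. The two substituted ring carbons are stereocentres in the product, and the names trans and cis go by those two carbons. The trans lactone path is `O=[C:4]=[CH:5]Br.C1COC([CH:8]=[O:3])O1>>O=[C:4]1[C@H:5](Br)[C@@H:8](C2OCCO2)[O:3]1`, ending at `O=C1O[C@H](C2OCCO2)[C@H]1Br`. The cis lactone path is `O=[C:4]=[CH:5]Br.C1COC([CH:8]=[O:3])O1>>O=[C:4]1[C@H:5](Br)[C@H:8](C2OCCO2)[O:3]1`, ending at `O=[C:4]1[O:3][C@@H:8](C2OCCO2)[C@H:5]1Br`. As drawn, the two products differ in the configuration at C8 relative to C5.

Open questions, to take in turn. How far along is each path at its transition state? How high is each barrier, counted from the shared starting pair? Can a winner be named? Do the two transition states differ in their bonds or charges? And do the two lactones differ in energy?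

Convention for the bonds and atoms: the bond orders are of Wiberg's kind, in the IAO basis and the charges are IAO charges, at B3LYP-D3(BJ)/def2-SVP. On the trans lactone path, C5-C8 and C4-O3 are the two bonds in the making at the transition state, and the cis lactone path has that same pair in the making. Where do the two saddle points stand along their paths? The transition state is early in both paths.

Now the heights. What follows is electronic energy at ωB97M-V/def2-TZVP on geometries from B3LYP-D3(BJ)/def2-SVP in the gas phase wherever nothing else is named, with each barrier counted from the separated molecules. Starting from the shared pair and going up to each saddle point, the barrier in electronic energy above the separated molecules at ωB97M-V/def2-TZVP//B3LYP-D3(BJ)/def2-SVP in the gas phase on the cis lactone path, 16.6 kcal/mol, and that on the trans lactone path, 15.7 kcal/mol, are about the same. Written as a gap, the barrier in electronic energy above the separated molecules at ωB97M-V/def2-TZVP//B3LYP-D3(BJ)/def2-SVP in the gas phase of the trans lactone path and that of the cis lactone path lie 0.9 kcal/mol apart, which counts as about the same. For the verdict, the trans lactone path and the cis lactone path lie too close to name a winner.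

Next, the saddle points themselves, atom by atom, with C5, C4, C8 and O3 as the reacting atoms and C5-C8 and C4-O3 as the bonds to watch. The two paths are about the same in the share of its change in bond order that C5-C8 has made, the share of its change in bond order that C4-O3 has made, the charge on C5, the charge on C4, the charge on C8 and the charge on O3, all at the transition state.

Then the far end of each path, the two lactones: the reaction energy in electronic energy between the separate, relaxed molecules of the two sides at ωB97M-V/def2-TZVP//B3LYP-D3(BJ)/def2-SVP in the gas phase on the cis lactone path, -40.2 kcal/mol, is higher than that on the trans lactone path, -42.2 kcal/mol.

Last item for these notes, a second pair of barriers to keep beside the first: the barrier in electronic energy above the separated molecules at B3LYP-D3(BJ)/def2-SVP in the gas phase on the cis lactone path, 11.6 kcal/mol, and that on the trans lactone path, 11.3 kcal/mol, are about the same.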